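`C[C:8]1=[CH:4]C[CH:7]=[CH:9]1.C[CH:6]=[O:1]>>C[C:8]1=[CH:9][C@H:7]2C[C@@H:4]1[C@H:6](C)[O:1]2`

`C[C:8]1=[CH:4]C[CH:7]=[CH:9]1.FC(F)(F)[CH:6]=[O:1]>>C[C:8]1=[CH:9][C@@H:7]2C[C@H:4]1[C@@H:6](C(F)(F)F)[O:1]2`

Read from left to right, both reactions drawn here are of one class: each is a hetero-Diels-Alder reaction of a diene with a heterodienophile.

One change separates the two drawings: the group on C6 is methyl in the methyl member and trifluoromethyl in the trifluoromethyl member. Everything else is shared. The diene is a methylcyclopentadiene, with its own methyl group on C8. Its ring double bonds are C4-C8 and C9-C7, C8-C9 is the single bond joining them, and a methylene carbon links C4 to C7 to close the five-membered ring. The partner is an aldehyde: acetaldehyde in the methyl member, trifluoroacetaldehyde in the trifluoromethyl member. Its C6-O1 double bond is the part that reacts. In both members two bonds form, C4-C6 and C7-O1, and nothing breaks as drawn. C6-O1, C4-C8 and C9-C7 each drop to a single bond, and C8-C9 rises to a double bond. The varied group therefore sits directly on a reacting atom: C6 is the aldehyde carbon that receives the new bond from C4. Each product is a bridged bicycle. C4, C8, C9, C7, O1 and C6 make a ring of six atoms, spanned by the methylene bridge between C4 and C7, and the varied group stays on C6, next to the ring oxygen.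

No structure is optimised anew for either level: the geometries are those of B3LYP-D3(BJ)/def2-SVP; the numbers compared are electronic energies in the gas phase; gaps of 1.0 kcal/mol or less are left uncalled; the zero of both barriers is the separated molecules.

The barriers at M06-2X/def2-TZVP are 22.2 kcal/mol for the methyl member and 11.0 kcal/mol for the trifluoromethyl member: the two lie 11.2 kcal/mol apart, and the trifluoromethyl member has the lower barrier.

For the methyl member the barrier at ωB97M-V/def2-TZVP is 21.4 kcal/mol, for the trifluoromethyl member it is 10.3 kcal/mol; the trifluoromethyl member's is the lower by 11.1 kcal/mol.

From M06-2X/def2-TZVP to ωB97M-V/def2-TZVP the methyl member's barrier moves by -0.8 kcal/mol and the trifluoromethyl member's by -0.7 kcal/mol; the gap between the two, counted as the trifluoromethyl member's barrier less the methyl member's, changes from -11.2 kcal/mol to -11.1 kcal/mol, by 0.1 kcal/mol.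

For the 527 pairs counted in this class, which 530 reactions make up, by size, the median move is 0.5 kcal/mol for a barrier and 0.2 kcal/mol for a gap, and eight gaps of ten move by 0.4 kcal/mol or less; among the 379 pairs with a called gap at M06-2X/def2-TZVP the order is the same at ωB97M-V/def2-TZVP for 361, the other way round for none and too close to call for 18; this pair is one of those counted.

With a further pair of the class in view, the gap at ωB97M-V/def2-TZVP is estimated as the gap at M06-2X/def2-TZVP, plus or minus 0.4 kcal/mol in eight cases of ten; against a gap's 0.2 kcal/mol, a barrier's own median move is 0.5 kcal/mol: twice as much or more; these numbers are on the change of level alone, not on how true either level is.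

Here the gap moves by 0.1 kcal/mol and so lies within the 0.4 kcal/mol that eight of ten keep; and the order stands: the lower barrier is the trifluoromethyl member's at M06-2X/def2-TZVP and at ωB97M-V/def2-TZVP.

How often such an estimate holds was counted on some computed cases of the class; for further cases it may hold less often.

Each member's transition state is the exo one; the endo paths are not compared here.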